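`C[C:4]#[N+:3][CH2-:2].C[C:7](Oc1ccccc1)=[CH2:9]>>C[C:4]1=[N:3][CH2:2][CH2:9][C@:7]1(C)Oc1ccccc1`

`C[C:4]#[N+:3][CH2-:2].C[C:7](CC#N)=[CH2:9]>>C[C:4]1=[N:3][CH2:2][CH2:9][C@@:7]1(C)CC#N`

Each of the two reactions drawn here, read from left to right, is a 1,3-dipolar cycloaddition of a nitrile ylide to an alkene.

One change separates the two structures: the group on C7 of the alkene is phenoxy in the phenoxy member and cyanomethyl in the cyanomethyl member. Nothing else differs. The nitrile ylide is the same molecule in both, a chain of C2, N3 and C4. C2 is a methylene carbon with a negative formal charge, N3 has a positive formal charge and is triple-bonded to C4, and C4 carries a methyl group. Each alkene has a terminal methylene carbon, C9, double-bonded to C7, and C7 also carries a methyl group. In the phenoxy member, the oxygen of the group sits directly on C7 and links it to a phenyl ring. In the cyanomethyl member, a methylene carbon sits on C7 and bears the cyano group. So the varied group stands on a reacting atom, one that gains a bond. In both reactions two bonds form, C4-C7 and C2-C9, and no bond breaks. C7-C9 drops to a single bond, and the ylide's triple bond is drawn double in the product. Each product is a five-membered ring of C4, N3, C2, C9 and C7, with C7 carrying the methyl group and the varied group.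

All barriers here are electronic energies in the gas phase; two barriers that lie 1.0 kcal/mol or less apart count as too close to call; the energies at both levels rest on the geometries optimised at B3LYP-D3(BJ)/def2-SVP; a barrier means, for both members, the height above the separated molecules. The phenoxy member's barrier stands at 6.5 kcal/mol and the cyanomethyl member's at 2.5 kcal/mol at B3LYP-D3(BJ)/def2-SVP: the two lie 4.0 kcal/mol apart, and the cyanomethyl member has the lower barrier. At B3LYP-D3(BJ)/def2-TZVP one finds a barrier of 9.1 kcal/mol for the phenoxy member and of 4.6 kcal/mol for the cyanomethyl member, a gap of 4.5 kcal/mol with the cyanomethyl member as the lower. The barriers move by +2.6 kcal/mol for the phenoxy member and by +2.1 kcal/mol for the cyanomethyl member between B3LYP-D3(BJ)/def2-SVP and B3LYP-D3(BJ)/def2-TZVP; the gap between the two, counted as the cyanomethyl member's barrier less the phenoxy member's, changes from -4.0 kcal/mol to -4.5 kcal/mol, by 0.5 kcal/mol. Across 84 counted pairs of 96 reactions in this class, the same change of level moves a barrier by 1.8 kcal/mol in the median and a pair's gap by 0.2 kcal/mol, sizes without sign; eight of ten gaps move by 0.6 kcal/mol or less; of the 57 pairs with a called gap at B3LYP-D3(BJ)/def2-SVP the order is the same at B3LYP-D3(BJ)/def2-TZVP for 55, the other way round for none and too close to call for 2; this pair is among those counted. As for a further pair of this class, the gap at B3LYP-D3(BJ)/def2-SVP stands for the gap at B3LYP-D3(BJ)/def2-TZVP, give or take 0.6 kcal/mol in eight cases of ten; a single barrier is another matter: its median move, 1.8 kcal/mol, is at least twice the gap's, 0.2 kcal/mol; the 0.6 kcal/mol comes from the spread of the gaps' moves and says nothing of the error of either level. This pair's own move of the gap, 0.5 kcal/mol, lies within the 0.6 kcal/mol that covers eight cases of ten; the order of the two holds, with the cyanomethyl member the lower at B3LYP-D3(BJ)/def2-SVP as at B3LYP-D3(BJ)/def2-TZVP.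

How often such an estimate holds was counted on some computed cases of the class; for further cases it may hold less often.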